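`O/[CH:2]=[CH:9]\[N:3]=[CH:4]\O`

The bonds change within a ring of four atoms at the saddle point: C2, N3, C4 and C9. In the open chain `O/[CH:2]=[CH:9]\[N:3]=[CH:4]\O`, C2 is joined to C9 by a double bond, C9 to N3 by a single bond, and N3 to C4 by a double bond. Each chain end, C2 and C4, carries a hydroxyl group.

What has to happen to reach `O[CH:2]1[N:3]2[CH:9]1[CH:4]2O`? C4-C9 forms and C2-N3 forms. C2-C9 drops to a single bond, and C4-N3 drops to a single bond. The bond between C9 and N3 stays and is shared by the two three-membered rings of the bicyclic product.

Where do the geometries come from? The saddle point and the minima on either side of it were optimised at B3LYP-D3(BJ)/def2-SVP in the gas phase. Every other level enters as a single point on those structures.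

How are the energies counted? The convention is this: unless something else is named, an energy here is an electronic energy at B3LYP-D3(BJ)/def2-SVP in the gas phase, and a barrier is counted from the minimum at the reactant end of the path.

How high is the barrier at the geometry's own level? The climb to the saddle point is a 76.0 kcal/mol barrier in electronic energy above the minimum at the reactant end of the path at B3LYP-D3(BJ)/def2-SVP in the gas phase.

What do the other levels give for that climb? Taken one after another, the single points yield a 76.0 kcal/mol barrier in electronic energy above the minimum at the reactant end of the path at B3LYP/def2-SVP//B3LYP-D3(BJ)/def2-SVP in the gas phase. Next comes a 71.7 kcal/mol barrier in electronic energy above the minimum at the reactant end of the path at M06-2X/def2-TZVP//B3LYP-D3(BJ)/def2-SVP in the gas phase. Then comes a 71.6 kcal/mol barrier in electronic energy above the minimum at the reactant end of the path at ωB97M-V/def2-TZVP//B3LYP-D3(BJ)/def2-SVP in the gas phase.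

Where does the product end lie against the reactant end? The optimised minima are separated by a reaction energy of 40.0 kcal/mol in electronic energy between the minima at the two ends of the path at B3LYP-D3(BJ)/def2-SVP in the gas phase. The single points yield a reaction energy of 39.7 kcal/mol in electronic energy between the minima at the two ends of the path at B3LYP/def2-SVP//B3LYP-D3(BJ)/def2-SVP in the gas phase. After it stands a reaction energy of 29.7 kcal/mol in electronic energy between the minima at the two ends of the path at M06-2X/def2-TZVP//B3LYP-D3(BJ)/def2-SVP in the gas phase. The remaining value is a reaction energy of 32.0 kcal/mol in electronic energy between the minima at the two ends of the path at ωB97M-V/def2-TZVP//B3LYP-D3(BJ)/def2-SVP in the gas phase.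

How does each barrier stand against that of the geometry's own level? In electronic energy in the gas phase, the change from B3LYP-D3(BJ)/def2-SVP to B3LYP/def2-SVP//B3LYP-D3(BJ)/def2-SVP moves the barrier, counted from the minimum at the reactant end of the path, by 0.0 kcal/mol, which counts as about the same. In electronic energy in the gas phase, the change from B3LYP-D3(BJ)/def2-SVP to M06-2X/def2-TZVP//B3LYP-D3(BJ)/def2-SVP lowers the barrier, counted from the minimum at the reactant end of the path, by 4.4 kcal/mol. In electronic energy in the gas phase, the change from B3LYP-D3(BJ)/def2-SVP to ωB97M-V/def2-TZVP//B3LYP-D3(BJ)/def2-SVP lowers the barrier, counted from the minimum at the reactant end of the path, by 4.5 kcal/mol.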